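What can be read off the drawing before any energy is asked for? The diene `[CH2:2]=[CH:3]/[CH:1]=[CH:4]\C#N` bears a cyano group on its end carbon C4, while its other end, C2, is a plain methylene. The alkene `O=C/[CH:8]=[CH:5]/Cl` bears an aldehyde group on C8 and a chlorine on C5. In the product `N#C[C@@H:4]1[CH:1]=[CH:3][CH2:2][C@H:5](Cl)[C@H:8]1C=O` the ring has six members. C2-C5 forms and C4-C8 forms. C2-C3, C1-C4 and C5-C8 each drop to a single bond, and C3-C1 rises to a double bond. The path considered is the endo one, with the aldehyde's carbonyl group s-cis to the reacting C5-C8 double bond.

How high should the climb be? The forecaster reasoned that the cyano group drains the diene and that the aldehyde and the chlorine drain the alkene. It reasoned that neither partner would be a good donor, so the barrier should lie above that of a better paired couple. The forecaster expected a further cost from the cyano group on the inward side of the diene. It thought that the endo arrangement would give back some stabilisation, though it expected that to fall short of the handicaps. For the reaction energy, the forecaster expected the usual gain from trading two pi bonds for two sigma bonds. It reasoned that this gain would be reduced by conjugation lost at C4 and C8 and by the chlorine's place on C5.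

Before a number means anything, its convention has to be known: barriers are counted from the separated molecules; unless something else is named they are given in electronic energy, in the gas phase, at ωB97M-V/def2-TZVP//B3LYP-D3(BJ)/def2-SVP. For this saddle point the calculation finds a 21.9 kcal/mol barrier in electronic energy above the separated molecules at ωB97M-V/def2-TZVP//B3LYP-D3(BJ)/def2-SVP in the gas phase. On the barrier, the blind forecast of 24.0 kcal/mol for the barrier in electronic energy above the separated molecules at ωB97M-V/def2-TZVP//B3LYP-D3(BJ)/def2-SVP in the gas phase came out 2.1 kcal/mol too high. The other side of the step comes out with a reaction energy of -41.7 kcal/mol in electronic energy between the separate, relaxed molecules of the two sides at ωB97M-V/def2-TZVP//B3LYP-D3(BJ)/def2-SVP in the gas phase. The blind forecast of -36.0 kcal/mol for the reaction energy in electronic energy between the separate, relaxed molecules of the two sides at ωB97M-V/def2-TZVP//B3LYP-D3(BJ)/def2-SVP in the gas phase came out 5.7 kcal/mol too high.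

From where else can the count start? The two partners form a complex, and from that zero the same saddle point shows a 22.6 kcal/mol barrier in electronic energy above the complex of the two partners at ωB97M-V/def2-TZVP//B3LYP-D3(BJ)/def2-SVP in the gas phase. At the geometry's own level, counted from the complex of the two partners the barrier in electronic energy at B3LYP-D3(BJ)/def2-SVP in the gas phase is 3.4 kcal/mol higher than counted from the separated molecules. Keep basis-set superposition in mind: with a double-zeta basis, partners that sit close use each other's basis functions, so the complex and the saddle point both come out a few kcal/mol too low relative to the separated molecules.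

What does the choice of level do on fixed geometries? Side by side, on the geometries optimised at B3LYP-D3(BJ)/def2-SVP, the saddle point's and those of the minima on both sides, the barrier in electronic energy above the separated molecules in the gas phase comes to 14.3 kcal/mol at B3LYP-D3(BJ)/def2-SVP, 16.5 kcal/mol at PBE0-D3(BJ)/def2-TZVP, 21.0 kcal/mol at ωB97X-D/6-311+G(d,p), 18.6 kcal/mol at ωB97X-D/def2-SVP and 21.9 kcal/mol at ωB97M-V/def2-TZVP. Taken as shifts, set against B3LYP-D3(BJ)/def2-SVP, PBE0-D3(BJ)/def2-TZVP//B3LYP-D3(BJ)/def2-SVP raises the barrier, counted from the separated molecules, by 2.2 kcal/mol, both in electronic energy in the gas phase. Next, set against B3LYP-D3(BJ)/def2-SVP, ωB97X-D/def2-SVP//B3LYP-D3(BJ)/def2-SVP raises the barrier, counted from the separated molecules, by 4.3 kcal/mol, both in electronic energy in the gas phase. With the other basis, set against B3LYP-D3(BJ)/def2-SVP, ωB97X-D/6-311+G(d,p)//B3LYP-D3(BJ)/def2-SVP raises the barrier, counted from the separated molecules, by 6.8 kcal/mol, both in electronic energy in the gas phase.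

And what does a surrounding medium do? For toluene, going from the gas phase to a conductor-like polarizable continuum model of toluene at B3LYP-D3(BJ)/def2-SVP, in electronic energy, moves the barrier, counted from the separated molecules, by 0.8 kcal/mol, which counts as about the same, and going from the gas phase to the SMD (solvation model based on density) continuum model of toluene at B3LYP-D3(BJ)/def2-SVP, in electronic energy, moves the barrier, counted from the separated molecules, by 0.9 kcal/mol, which counts as about the same. For acetonitrile, going from the gas phase to the SMD (solvation model based on density) continuum model of acetonitrile at B3LYP-D3(BJ)/def2-SVP, in electronic energy, moves the barrier, counted from the separated molecules, by 0.9 kcal/mol, which counts as about the same. Finally, going from the gas phase to a conductor-like polarizable continuum model of acetonitrile at B3LYP-D3(BJ)/def2-SVP, in electronic energy, raises the barrier, counted from the separated molecules, by 1.5 kcal/mol.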